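The forecaster's first thought was for the drawing. I start there too.

`COC(=O)[C:6]1=[C:4](OC(C)=O)[C@H:2]2O[C@@H:7]1[CH:5]=[CH:9]2>>COC(=O)[C:6]#[C:4]OC(C)=O.o1[cH:2][cH:9][cH:5][cH:7]1`

The step drawn here, read from left to right, is a retro-Diels-Alder loss of an alkyne from a 7-oxanorbornadiene to a furan.

I read the left side slowly. C2 and C7 are the bridgeheads. Three bridges link them: the ring oxygen alone, the pair C9 and C5, and the pair C4 and C6. A double bond joins C9 and C5. Another joins C4 and C6. C6 carries the methyl ester group. C4 carries the acetoxy group through its oxygen.

Now the right side. Two bonds break: C2-C4 and C7-C6. The ring oxygen stays with C2 and C7, so those two atoms, C9, C5 and the oxygen make up the five-membered furan ring. C4 and C6 leave as the two carbons of the alkyne, each with its group still on it.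

I commit to that reading and take the forecaster's reasoning in order. The forecaster reasoned that the new furan ring would pull hard on the step. It thought that this pull should keep the barrier down for a step that breaks two bonds. The forecaster also argued that the ester on C6 should favour negative character. It argued that the acetoxy oxygen on C4 should favour positive character. It reasoned that C6 would separate further from C7, and it reasoned that C4 would stay more bonded to C2. The forecaster judged that both bonds would be stretched at the saddle point and that neither would be fully broken. It concluded that the transition state would be central.

Now I leave the drawing and go to the calculation. Height comes first, and I fix the convention before any figure: barriers are counted from the reactant at its lowest located minimum; unless something else is named they are given in electronic energy, in the gas phase, at ωB97M-V/def2-TZVP//B3LYP-D3(BJ)/def2-SVP.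

With the saddle point and the minima on both sides kept as optimised at B3LYP-D3(BJ)/def2-SVP, the barrier in electronic energy above the reactant at its lowest located minimum in the gas phase comes to 42.9 kcal/mol at B3LYP-D3(BJ)/def2-SVP, 43.6 kcal/mol at B3LYP/6-31G(d), 48.8 kcal/mol at M06-2X/6-31G(d), 45.8 kcal/mol at M06-2X/def2-TZVP and 49.8 kcal/mol at ωB97M-V/def2-TZVP. The blind forecast of 28.0 kcal/mol for the barrier in electronic energy above the reactant at its lowest located minimum at ωB97M-V/def2-TZVP//B3LYP-D3(BJ)/def2-SVP in the gas phase came out 21.8 kcal/mol too low.

Next I ask what the surroundings do. Going from the gas phase to a conductor-like polarizable continuum model of acetonitrile at B3LYP-D3(BJ)/def2-SVP, in electronic energy, lowers the barrier, counted from the reactant at its lowest located minimum, by 2.5 kcal/mol. Going from the gas phase to a conductor-like polarizable continuum model of toluene at B3LYP-D3(BJ)/def2-SVP, in electronic energy, lowers the barrier, counted from the reactant at its lowest located minimum, by 1.2 kcal/mol.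

Then the two ends of the step. Between the two sides I write down a reaction energy of 30.2 kcal/mol in electronic energy between the separate, relaxed molecules of the two sides at ωB97M-V/def2-TZVP//B3LYP-D3(BJ)/def2-SVP in the gas phase.

Now the geometry, one bond at a time. The optimised structures have C2-C4 at 1.55 Å at the reactant end of the path, and then C2-C4 at 1.94 Å at the transition state. The forecast of 2.15 Å for C2-C4 came out 0.21 Å too long.

I turn to the bond at the ester end. Here the structures have C7-C6 at 1.55 Å at the reactant end of the path, and then C7-C6 at 2.52 Å at the transition state. The forecast of 2.35 Å for C7-C6 came out 0.17 Å too short.

I set the two side by side. C7-C6 at the transition state, 2.52 Å, is longer than C2-C4, 1.94 Å.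

Lengths alone leave me short of a measure, so I take one more: the charges are IAO charges and the bond orders are of Wiberg's kind, in the IAO basis, at B3LYP-D3(BJ)/def2-SVP.

The saddle point has C2-C4 with a bond order of 0.47 at the transition state and C7-C6 with a bond order of 0.22. I check the neighbouring bonds at the same point. There I find C2-C9 with a bond order of 1.27, C5-C7 with a bond order of 1.39 and C6-C4 with a bond order of 2.26. Beside them stands C9-C5 with a bond order of 1.50.

What remains is the look of the path. The path runs in one stage. Along the path C7-C6 changes before C2-C4. C2-C4 has covered 51% of the way to its product bond order at the transition state. C7-C6 has covered 77% of the way to its product bond order. On average the two breaking bonds stand at 64% of their change in bond order. The blind forecast that the transition state would be central does not hold: the saddle point is late.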